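Take the drawing as it stands, and look at what sits on and next to the reacting atoms: `[cH:8]1[cH:11][cH:5][n:4][n:7][cH:2]1.c1ccc(C[CH:6]=[CH2:1])cc1>>c1ccc(C[C@@H:6]2[C@H:2]3[CH:8]=[CH:11][C@H:5]([N:4]=[N:7]3)[CH2:1]2)cc1`. As drawn, from left to right, this step is a Diels-Alder reaction of an azine with an alkene.

You have two molecules on the left. The azine `[cH:8]1[cH:11][cH:5][n:4][n:7][cH:2]1` is pyridazine, a six-membered ring with two adjacent nitrogens. The alkene `[CH2:1]=[CH:6]Cc1ccccc1` is allylbenzene, a phenyl ring carrying a three-carbon chain with a terminal double bond. Which carbons of the azine react? C2 and C5, the two ring carbons bonded to nitrogen: C2 has N7 and C8 as neighbours, C5 has N4 and C11, and each carries one hydrogen. And the alkene? C1 is its methylene end, with two hydrogens. C6 carries one hydrogen and the benzyl group.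

On the right stands one molecule, `[CH:11]1=[CH:8][C@H:2]2[N:7]=[N:4][C@@H:5]1[CH2:1][C@@H:6]2Cc1ccccc1`. What is new in it? C5-C1 forms and C2-C6 forms, and no bond breaks. Which other bonds change as drawn? C1-C6 drops to a single bond. On the nitrogen side of the old ring, N4-N7 rises to a double bond, and C5-N4 and N7-C2 drop to single bonds. On the carbon side, C8-C11 rises to a double bond, and C11-C5 and C8-C2 drop to single bonds. How are the atoms connected now? C2 and C5 are the bridgeheads of a bicyclic skeleton, joined by three bridges of two atoms each: N4-N7, C8-C11 and C1-C6. C2, C5 and C6 are drawn as stereocentres.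

The geometries come from B3LYP-D3(BJ)/def2-SVP and stay the same at both levels; the comparison is of electronic energies in the gas phase; by reaction energy is meant the difference between the separate, relaxed molecules of the two sides. From B3LYP/def2-SVP to B3LYP-D3(BJ)/def2-SVP this step's reaction energy goes from -1.7 kcal/mol to -10.7 kcal/mol; that is a shift of -9.0 kcal/mol. Among the 586 steps counted for this class, the shift has a median of -10.4 kcal/mol, eight of ten from -12.3 kcal/mol to -8.6 kcal/mol; this step is among those counted and lies inside that span. On a further step of the class, its reaction energy at B3LYP/def2-SVP less 10.4 kcal/mol stands for the one at B3LYP-D3(BJ)/def2-SVP, allowing 1.9 kcal/mol, as far as that span reaches from the median; it is the shift's spread that the margin measures: how near either level comes to the true value is another matter. This step by the rule: -1.7 kcal/mol less 10.4 kcal/mol comes to -12.1 kcal/mol, where B3LYP-D3(BJ)/def2-SVP gives -10.7 kcal/mol, 1.4 kcal/mol away, inside the margin.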